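`COC(=O)C[C:7](=[CH2:3])[CH2:2][B-:8](F)(F)[N+:4](C)=[CH2:5]>>COC(=O)C[C:7]([CH2:3][CH2:5][N:4](C)[B:8](F)F)=[CH2:2]`

`C[N+:4]([B-:8](F)(F)[CH2:2][C:7](c1cccc(C#N)c1)=[CH2:3])=[CH2:5]>>C[N:4]([B:8](F)F)[CH2:5][CH2:3][C:7](c1cccc(C#N)c1)=[CH2:2]`

As drawn, from left to right, either reaction is a transfer of the allyl group from boron to the imine carbon within the adduct of an allylborane with an imine, over a ring of six, giving an aminoborane.

Same core in both: an allyl unit on boron, and that boron is also bonded to the nitrogen of the imine part. B8 carries two fluorines, C2 and N4; it is formally negative and N4 formally positive. N4 also has a methyl group and a double bond to C5, the imine carbon. C2 is bonded to C7, and C7 has a double bond to the methylene end C3.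

Bond changes, the same for the (methoxycarbonyl)methyl member and the 3-cyanophenyl member: C3-C5 forms and C2-B8 breaks. C7-C2 rises to a double bond, C3-C7 drops to a single bond, and N4-C5 drops to a single bond.

The one thing that differs is the group on C7. C7 is itself a reacting atom, with a changing bond on either side of it. The (methoxycarbonyl)methyl member has a methylene there, which carries the ester group, a carbonyl capped by a methoxy. The 3-cyanophenyl member has a benzene ring bonded directly to C7, with the cyano group meta to that bond. Neither group has a bond that forms or breaks.

Products: neutral aminoboranes, with B8 still on N4, bearing its two fluorines and no carbon. The chain from N4 runs through C5 and C3 to C7, which keeps its group and ends in the new terminal methylene C2.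

The geometries come from the gas phase for both media; the kind of energy and the level stay the same throughout: electronic energy, at B3LYP-D3(BJ)/def2-SVP; for either member a barrier is the height above the reactant at its lowest located minimum; at 1.0 kcal/mol or less a gap counts as too close to call.

In the gas phase one finds a barrier of 6.6 kcal/mol for the (methoxycarbonyl)methyl member and of 4.7 kcal/mol for the 3-cyanophenyl member: the 3-cyanophenyl member has the lower barrier, by 1.9 kcal/mol.

In a conductor-like polarizable continuum model of acetonitrile the calculation gives 8.0 kcal/mol for the (methoxycarbonyl)methyl member and 6.2 kcal/mol for the 3-cyanophenyl member: the 3-cyanophenyl member has the lower barrier, by 1.8 kcal/mol.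

Set against the gas phase, the conductor-like model of acetonitrile moves the (methoxycarbonyl)methyl member's barrier by +1.4 kcal/mol and the 3-cyanophenyl member's by +1.5 kcal/mol; with its sign, as the 3-cyanophenyl member's barrier less the (methoxycarbonyl)methyl member's, the gap reads -1.9 kcal/mol and then -1.8 kcal/mol: a move of 0.1 kcal/mol.

Across 182 counted pairs of 134 reactions in this class, the sizes of the moves have these medians: 2.0 kcal/mol for a barrier, 0.5 kcal/mol for a gap; for eight of ten gaps the move is 1.0 kcal/mol or less; taken over the 117 pairs whose gap is called in the gas phase: the same order in the conductor-like model of acetonitrile in 102, the other order in none, too close to call in 15; this pair is among those counted.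

Where a further pair of the class comes in, what the gap is in the gas phase serves as the estimate in the conductor-like model of acetonitrile, and eight of ten stay within 1.0 kcal/mol of that; a barrier by itself moves by 2.0 kcal/mol in the median, at least twice as far as a gap (0.5 kcal/mol); these numbers are on the change of medium alone, not on how true the continuum model is.

This pair's gap moves by 0.1 kcal/mol, within the allowance of 1.0 kcal/mol; and the order stands: the lower barrier is the 3-cyanophenyl member's in the gas phase and in the conductor-like model of acetonitrile.

How often such an estimate holds was counted on some computed cases of the class; for further cases it may hold less often.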